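I start with the drawing: `C=[C:6]([NH+:1]1CCCC1)[O-:9].[OH2:4]>>C=[C:6]([N:1]1CCCC1)[OH:9].[OH2:4]`. N1 sits in a ring, carries H1 and bears a positive charge. The ring has five atoms. C6 is bonded to N1 and to O9, which bears a negative charge, and C6 is double-bonded to a methylene end. The second molecule is a single water, and its O4 carries H4. On the product side N1 carries no hydrogen and no charge, O9 carries the former H4, and the former H1 sits on O4.

As drawn, from left to right, this step is a proton transfer step of an addition of a nitrogen nucleophile to a heterocumulene (the proton moves in the zwitterion over one relay molecule).

Partner A is `C=[C:6]([O-:9])[NH+:1]1CCCC1`, which bears N1, H1, C6 and O9, and partner B is `[OH2:4]`, which bears O4 and H4.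

I list the changes. H1-O4 forms and O9-H4 forms. H1-N1 breaks and O4-H4 breaks. That makes two bonds formed and two broken, all of them to hydrogen. The open questions are clear to me now. What do these four bonds look like at the saddle point? Where does that point lie between the two ends? Which partner gives up electrons, and what does it cost to bend each one into shape?

I take the geometry now. The optimised transition state has 1.40 Å for H1-O4 and 1.08 Å for O9-H4 and 1.16 Å for H1-N1 and 1.40 Å for O4-H4 at the transition state. I set the breaking bonds beside their starting values, H1-N1 measuring 1.04 Å at the reactant end of the path and O4-H4 measuring 1.00 Å. The forming bonds finish at H1-O4 measuring 0.98 Å at the product end of the path and O9-H4 measuring 0.98 Å.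

Lengths alone leave me short of a common scale, so I turn to bond orders. Here the charges are IAO charges and the bond orders are of Wiberg's kind, in the IAO basis, at B3LYP-D3(BJ)/ma-def2-SVP (with p functions on hydrogen). How far has each bond come? O9-H4 has made 69% of its change in bond order at the transition state, and O4-H4 has made 67% of its change in bond order. Next, H1-O4 has made 32% of its change in bond order, and H1-N1 has made 30% of its change in bond order. I note the pairing: O4-H4 is further along than H1-N1 at the transition state, and O9-H4 is further along than H1-O4 at the transition state.

C6-O9 is drawn single on both sides. The optimised structure has a C6-O9 bond order of 1.16 at the transition state.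

Where on the path am I? On average the four forming and breaking bonds stand at 50% of their change in bond order, and this is a central transition state.

Now the electrons. Partner A has given up 0.19 e of charge at the transition state, and partner B has taken up 0.19 e of charge at the transition state.

Energies come next. The level is ωB97M-V/def2-TZVP//B3LYP-D3(BJ)/ma-def2-SVP (with p functions on hydrogen) in a conductor-like polarizable continuum model of water, the energies are given in electronic energy with zero-point energy and a barrier is counted from the separated molecules, unless something else is named; the geometries were optimised in that medium too.

What does the bending cost? The electronic distortion energy of partner B at B3LYP-D3(BJ)/ma-def2-SVP (with p functions on hydrogen) in a conductor-like polarizable continuum model of water, 49.4 kcal/mol, is larger than that of partner A, 12.4 kcal/mol. Against that cost stands an electronic interaction energy of -58.8 kcal/mol between the two distorted partners at the transition state at B3LYP-D3(BJ)/ma-def2-SVP (with p functions on hydrogen) in a conductor-like polarizable continuum model of water.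

How high is the barrier? The climb comes out as a 4.5 kcal/mol barrier in electronic energy with zero-point energy above the separated molecules at ωB97M-V/def2-TZVP//B3LYP-D3(BJ)/ma-def2-SVP (with p functions on hydrogen) in a conductor-like polarizable continuum model of water.

Where does the step end? The calculation closes it with a reaction energy that comes to -6.7 kcal/mol in electronic energy with zero-point energy between the separate, relaxed molecules of the two sides at ωB97M-V/def2-TZVP//B3LYP-D3(BJ)/ma-def2-SVP (with p functions on hydrogen) in a conductor-like polarizable continuum model of water.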